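Take the reaction as drawn, and look at which groups sit on or next to the reacting atoms: `CC(C)(C)[CH2:2][C:5](=O)[CH:8]=[N+:6]=[N-:1]>>CC(C)(C)[CH2:2][CH:8]=[C:5]=O.[N:6]#[N:1]`. As drawn, from left to right, this step is a Wolff rearrangement.

What do you have on the left? It is one molecule, a ketone with a diazo group beside its carbonyl carbon. That carbonyl carbon, C5, carries the oxygen and two carbon neighbours. On one side stands C2, a methylene carbon, which in turn bears a tert-butyl group. On the other side stands C8, which carries one hydrogen and the diazo group. That group is a chain of two nitrogens: N6 is bound to C8, and N1 stands at the end. As drawn, N6 has a formal positive charge and N1 a formal negative charge, and double bonds join C8 to N6 and N6 to N1.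

Which atoms take part? There are five: C2, C5, C8, N6 and N1. The tert-butyl group keeps all its bonds, and the oxygen stays on C5.

Which bonds must change? Two bonds break, C2-C5 and C8-N6, and one new bond forms, C2-C8. What is new on the right? C5-C8 rises to a double bond, and C5 now has two neighbours, C8 and the oxygen, with a double bond to each: this is a ketene. C8 now bears its hydrogen, C2 and C5. N6 and N1 stand apart as a neutral molecule of nitrogen, joined by a triple bond.

Counted from the reactant at its lowest located minimum; in this class one molecule passes through the saddle point; all at B3LYP-D3(BJ)/def2-SVP in the gas phase, the geometries and harmonic frequencies too. The energy that vibrations keep at absolute zero, the zero-point energy, differs between starting point and saddle point: that difference is added. This reaction's barrier: 43.7 kcal/mol in electronic energy, 39.8 kcal/mol with zero-point energy; the correction is -3.9 kcal/mol. Over 104 counted reactions of the class: a median of -3.6 kcal/mol, -3.9 kcal/mol to -3.3 kcal/mol for four in five. What to try on a further reaction of the class: take off 3.6 kcal/mol, allow a margin of 0.3 kcal/mol; at least four cases in five stayed inside that. Here: 43.7 kcal/mol less 3.6 kcal/mol leaves 40.1 kcal/mol, against 39.8 kcal/mol computed: 0.3 kcal/mol apart, inside the margin.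

How often such an estimate holds was counted on some computed cases of the class; for further cases it may hold less often.

On the same geometries the more reliable ωB97M-V/def2-TZVP gives this step an electronic barrier of 33.4 kcal/mol.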